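`C[C:3](NN[C:7](=O)[CH3:5])=[O:4]`

Four atoms form the ring in which the bonds change: C3, O4, C7 and C5. I set the reaction down at once: `C[C:3](NN[C:7](=O)[CH3:5])=[O:4]>>C[C:3]1([CH3:5])NN[C:7](=O)[O:4]1`. I read the left side. Two nitrogens sit in a chain between two carbonyl carbons, C3 and C7. C3 carries a methyl group and its double bond to O4. C7 carries its own carbonyl oxygen and the methyl carbon C5. Now the right side. There is a five-membered ring of C3, both nitrogens, C7 and O4. C3 now holds two methyl groups, and C5 is one of them. C7 keeps its carbonyl oxygen and is joined to O4. So C5 has gone from C7 to C3, and O4 now links C3 to C7. I list the bonds. C5-C3 forms. C7-O4 forms. C5-C7 breaks. C3-O4 drops to a single bond. That makes two bonds formed and one broken, all inside the ring I began with. Each nitrogen keeps its hydrogen in both drawings, and the chain of two nitrogens stays intact. I leave the nitrogens aside.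

I fix my terms. Barriers are counted from the minimum at the reactant end of the path; unless something else is named they are given in electronic energy, in the gas phase, at B3LYP-D3(BJ)/def2-SVP. Likewise, by bond order is meant the Wiberg bond order in the IAO basis, by charge the IAO charge.

I now look at C5-C3, C7-O4 and C5-C7. At 25% of the stretch of the path in which the bonds change the electronic energy at B3LYP-D3(BJ)/def2-SVP in the gas phase is 58.2 kcal/mol above the minimum at the reactant end of the path, with C5-C3 at 2.47 Å (bond order 0.02), C7-O4 at 1.80 Å (0.30), C5-C7 at 1.78 Å (0.83). Where does the transition state lie? The transition state lies at 56% of the stretch of the path in which the bonds change. How high does it stand? The climb to it is a barrier in electronic energy above the minimum at the reactant end of the path at B3LYP-D3(BJ)/def2-SVP in the gas phase that comes to 93.0 kcal/mol. Beside it I put a barrier in electronic energy above the minimum at the reactant end of the path at ωB97M-V/def2-TZVP//B3LYP-D3(BJ)/def2-SVP in the gas phase that comes to 90.1 kcal/mol. How far have the bond changes come there? Judged by how far the bond changes have come at the transition state, 53% on average (under 40% early, over 60% late), the transition state is central; the per cent of the stretch says where it lies on the way, which is another measure. I commit to one more plain statement on the path. Along the path the bonds change in one stage.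

I go past the saddle point and read C5-C3, C7-O4 and C5-C7 once again. At 99% of the stretch of the path in which the bonds change the electronic energy at B3LYP-D3(BJ)/def2-SVP in the gas phase is 45.8 kcal/mol above the minimum at the reactant end of the path, with C5-C3 at 1.76 Å (bond order 0.91), C7-O4 at 1.39 Å (0.96), C5-C7 at 2.44 Å (0.01). At 99% of that stretch the path is not yet at its end: the energy there lies 38.8 kcal/mol above the minimum at the product end of the path. I note a reaction energy in electronic energy between the minima at the two ends of the path at B3LYP-D3(BJ)/def2-SVP in the gas phase that comes to 7.0 kcal/mol.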